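Student: When somebody quotes the barrier of this cycloaddition, which number is meant?

Tutor: Let us look at the molecules before any number. The nitrone `C=CC[N+:9](=[CH2:4])[O-:5]` carries an unsubstituted methylene end, C4, doubly bonded to N9. N9 bears the formal positive charge and an allyl group, and O5 bears the formal negative charge. The alkyne `[CH:7]#[C:2]CC` has a hydrogen on C7 and an ethyl group on C2. In the step, C4-C7 forms and O5-C2 forms, C4-N9 drops to a single bond, C2-C7 drops to a double bond, and the reacting atoms make a ring of five at the saddle point. The product is `C=CCN1CC=C(CC)O1`.

From the structures alone, the forecaster reasoned that neither partner carries a group that would bring the frontier orbitals close. It also thought that the ethyl group next to the new carbon-oxygen bond would add something to the climb. The linear alkyne was expected to pay for bending as well. For the reaction energy, the forecaster argued that trading pi bonds for two sigma bonds should release a good deal of energy.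

Now the convention: the level is ωB97M-V/def2-TZVP//B3LYP-D3(BJ)/def2-SVP in the gas phase and the energies are given in electronic energy, unless something else is named; a barrier is counted from the separated molecules. With that fixed, the calculation finds a barrier in electronic energy above the separated molecules at ωB97M-V/def2-TZVP//B3LYP-D3(BJ)/def2-SVP in the gas phase that comes to 11.8 kcal/mol. Concerning this height, the blind forecast of 18.0 kcal/mol for the barrier in electronic energy above the separated molecules at ωB97M-V/def2-TZVP//B3LYP-D3(BJ)/def2-SVP in the gas phase lies 6.2 kcal/mol over the calculated value. The far side of the step shows a -52.4 kcal/mol reaction energy in electronic energy between the separate, relaxed molecules of the two sides at ωB97M-V/def2-TZVP//B3LYP-D3(BJ)/def2-SVP in the gas phase. The blind forecast of -44.0 kcal/mol for the reaction energy in electronic energy between the separate, relaxed molecules of the two sides at ωB97M-V/def2-TZVP//B3LYP-D3(BJ)/def2-SVP in the gas phase lies 8.4 kcal/mol over the calculated value.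

The same saddle point can be quoted in other kinds of energy. With the vibrations' lowest levels included, one obtains a barrier in electronic energy with zero-point energy above the separated molecules at ωB97M-V/def2-TZVP//B3LYP-D3(BJ)/def2-SVP in the gas phase that comes to 12.8 kcal/mol. Next in line is a barrier in enthalpy above the separated molecules at ωB97M-V/def2-TZVP//B3LYP-D3(BJ)/def2-SVP in the gas phase that comes to 12.4 kcal/mol. The step to free energy leads to a barrier in free energy (harmonic, 1 atm) above the separated molecules at ωB97M-V/def2-TZVP//B3LYP-D3(BJ)/def2-SVP in the gas phase that comes to 25.0 kcal/mol. The treatment of low modes after Grimme places each vibration's entropy between that of a harmonic oscillator and that of a free rotor, closer to the rotor the softer the vibration is, while zero-point energy and enthalpy stay harmonic. Handled that way, the saddle point has a barrier in free energy (low modes after Grimme, 1 atm) above the separated molecules at ωB97M-V/def2-TZVP//B3LYP-D3(BJ)/def2-SVP in the gas phase that comes to 25.6 kcal/mol. Changing the standard state as well yields a barrier in free energy (low modes after Grimme, 1 M) above the separated molecules at ωB97M-V/def2-TZVP//B3LYP-D3(BJ)/def2-SVP in the gas phase that comes to 23.7 kcal/mol.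

The remaining question is where the count starts. The two partners can form a complex ahead of the saddle point, and from there the computed climb is a barrier in electronic energy above the complex of the two partners at ωB97M-V/def2-TZVP//B3LYP-D3(BJ)/def2-SVP in the gas phase that comes to 16.7 kcal/mol. In free energy the same starting point has a barrier in free energy (low modes after Grimme, 1 atm) above the complex of the two partners at ωB97M-V/def2-TZVP//B3LYP-D3(BJ)/def2-SVP in the gas phase that comes to 18.4 kcal/mol. As to the distance between the two zeros, counted from the complex of the two partners the barrier in electronic energy at B3LYP-D3(BJ)/def2-SVP in the gas phase is 7.2 kcal/mol higher than counted from the separated molecules. The depth of the complex is no sharp number here: in a double-zeta basis close partners borrow each other's basis functions, and that lowers both the complex and the transition state by a few kcal/mol against the separated molecules.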